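Bonds to make and break in `CN(C)C(=O)c1ccc([N:7]2[CH2:8][C:2]2(C#N)C#N)cc1>>CN(C)C(=O)c1ccc([N+:7](=[CH2:8])[C-:2](C#N)C#N)cc1`: no new pair of atoms gets joined, and C2-C8 is the one bond that breaks. One molecule goes to one molecule, an isomerisation. The starting molecule has a three-membered ring of N7, C8 and C2, one nitrogen and two carbons. C8 is the ring methylene, with two hydrogens and no other group on it. C2 is the ring carbon without hydrogens, and it carries two cyano groups, both on the same atom. N7 has three bonds: two inside the ring, to C8 and C2, and the third to a benzene ring. That benzene ring has two substituents, N7 on one carbon and a dimethylamide group in the para position relative to N7, attached through its carbonyl carbon, with two methyl groups on the amide nitrogen. In the product the three-membered ring is gone. N7-C8 rises to a double bond, and N7 now bears a formal positive charge. C2 now bears a formal negative charge, and the two formal charges sit on neighbouring atoms, N7 and C2, in a molecule that is neutral overall.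

49 reactions that we have computed ourselves make up a card (a summary in numbers, counted over reactions of one class) of this reaction's class: each is, as drawn, a ring opening of an aziridine to an azomethine ylide; these reactions all start from an aziridine-2,2-dicarbonitrile with an aryl or hetaryl group on nitrogen. All energies here are electronic, at ωB97M-V/def2-TZVP//B3LYP-D3(BJ)/def2-SVP in the gas phase, and a barrier is measured from the minimum at the reactant end of the path. The card's median barrier is 32.6 kcal/mol, and eight of ten of its barriers lie between 32.1 kcal/mol and 33.5 kcal/mol. The card's test on itself: each member is left out in turn and given the median of the others; the mean absolute error is 0.6 kcal/mol, and 98% of the estimates lie within two kcal/mol. Made without this reaction, the estimate is 32.6 kcal/mol. This reaction's own calculation finds a barrier of 32.9 kcal/mol. This reaction's barrier falls inside the span of eight of ten of the card's barriers. The estimate missed by 0.3 kcal/mol, too low; that is smaller than the card's mean error of 0.6 kcal/mol. At the saddle point, for C2-C8 eight of ten of the card's reactions have 2.00 Å to 2.02 Å, the card estimates 2.01 Å, and the calculation gives 2.01 Å.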